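`CC(C)[c:5]1[cH:6][cH:10][cH:7][c:9]([O:11][CH2:2][CH:3]=[CH2:1])[cH:12]1`

C7-C1 has to form and O11-C2 has to break in `CC(C)[c:5]1[cH:6][cH:10][cH:7][c:9]([O:11][CH2:2][CH:3]=[CH2:1])[cH:12]1>>CC(C)[C:5]1=[CH:12][C:9](=[O:11])[C@@H:7]([CH2:1][CH:3]=[CH2:2])[CH:10]=[CH:6]1`. O11 links the ring carbon C9 to the chain C2, C3, C1, and C7 is a ring neighbour of C9. The isopropyl group stands on C5. In the product, C1 is bonded to C7, C2 is a methylene end, and O11 is the carbonyl oxygen on C9. The step drawn here, read from left to right, is a Claisen-type [3,3]-sigmatropic rearrangement of an allyl vinyl or allyl aryl ether, sulfide or amine.

What else has to change in the drawing? C9-O11 rises to a double bond. C2-C3 rises to a double bond, and C3-C1 drops to a single bond. In the carbon ring, C7-C9, C7-C10 and C9-C12 each drop to a single bond. C10-C6 rises to a double bond, C6-C5 drops to a single bond, and C5-C12 rises to a double bond.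

What shape do the reacting atoms take at the saddle point? Six of the ten labelled atoms form a ring there, a chair, and a bond that changes lies outside it.

Where was that saddle point located? It and the minima on both sides were optimised at B3LYP-D3(BJ)/def2-SVP in gas phase, and every other level here is a single point on those geometries. Two questions are open. How high is the barrier at the geometry's own level, and what do the other levels give?

For the energies, unless something else is named, barriers are counted from the reactant at its lowest located minimum and given in electronic energy, in the gas phase, at B3LYP-D3(BJ)/def2-SVP. The climb to the saddle point comes out as a 34.5 kcal/mol barrier at B3LYP-D3(BJ)/def2-SVP in the gas phase, in electronic energy, above the reactant at its lowest located minimum. The step as a whole carries a reaction energy of 9.2 kcal/mol at B3LYP-D3(BJ)/def2-SVP in the gas phase, in electronic energy, between the reactant and the product, each at its lowest located minimum.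

What part does the dispersion term play in that barrier? At B3LYP-D3(BJ)/def2-SVP, in electronic energy, the D3(BJ) dispersion term lowers the barrier, counted from the reactant at its lowest located minimum, by 3.4 kcal/mol. A single point with that term left out yields a 37.9 kcal/mol barrier at B3LYP/def2-SVP//B3LYP-D3(BJ)/def2-SVP in the gas phase, in electronic energy, above the reactant at its lowest located minimum. For the whole step, the same single point yields a reaction energy of 9.7 kcal/mol at B3LYP/def2-SVP//B3LYP-D3(BJ)/def2-SVP in the gas phase, in electronic energy, between the reactant and the product, each at its lowest located minimum.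

What comes from another functional on the same basis set? The climb there comes out as a 37.6 kcal/mol barrier at PBE0-D3(BJ)/def2-SVP//B3LYP-D3(BJ)/def2-SVP in the gas phase, in electronic energy, above the reactant at its lowest located minimum. The whole step carries a reaction energy of 8.8 kcal/mol at PBE0-D3(BJ)/def2-SVP//B3LYP-D3(BJ)/def2-SVP in the gas phase, in electronic energy, between the reactant and the product, each at its lowest located minimum. With B3LYP-D3(BJ)/def2-SVP as the reference, PBE0-D3(BJ)/def2-SVP//B3LYP-D3(BJ)/def2-SVP gives a barrier, counted from the reactant at its lowest located minimum, that is 3.1 kcal/mol higher, in electronic energy in the gas phase.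

The remaining level differs in both functional and basis set. Its single point yields a 39.9 kcal/mol barrier at M06-2X/6-311+G(d,p)//B3LYP-D3(BJ)/def2-SVP in the gas phase, in electronic energy, above the reactant at its lowest located minimum. For the whole step it yields a reaction energy of 9.0 kcal/mol at M06-2X/6-311+G(d,p)//B3LYP-D3(BJ)/def2-SVP in the gas phase, in electronic energy, between the reactant and the product, each at its lowest located minimum. With B3LYP-D3(BJ)/def2-SVP as the reference, M06-2X/6-311+G(d,p)//B3LYP-D3(BJ)/def2-SVP gives a barrier, counted from the reactant at its lowest located minimum, that is 5.4 kcal/mol higher, in electronic energy in the gas phase.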